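`CC(=O)/[CH:1]=[CH:8]/[CH2:2][Si:7](F)(F)F`

Si7-C1 has to form. Si7-C2 has to break. Both bonds are read off the reaction `CC(=O)/[CH:1]=[CH:8]/[CH2:2][Si:7](F)(F)F>>CC(=O)[C@@H:1]([CH:8]=[CH2:2])[Si:7](F)(F)F`. The step drawn here, read from left to right, is a 1,3-silyl shift of an allylsilane. The carbons C2, C8 and C1 make a chain of three atoms: C2 is the methylene carbon that holds Si7 in the reactant, C1 at the other end bears the acetyl group, and C8 stands between them, bonded to silicon in neither drawing. The three fluorine atoms stay on Si7 and the acetyl group is drawn alike on both sides. In the same step C2-C8 rises to a double bond and C8-C1 drops to a single bond. C1 keeps its one hydrogen and, in the product, is a stereocentre with four different groups: hydrogen, acetyl, vinyl and trifluorosilyl. The transition state has an s-cis shape: the oxygen of the non-reacting carbonyl group on C1 stands on the same side of its bond to C1 as the double bond C8-C1. The path has a single stage.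

For the energies that come, the level is B3LYP-D3(BJ)/def2-SVP in the gas phase, the energies are given in electronic energy and a barrier is counted from the minimum at the reactant end of the path, unless something else is named. For the bonds, by bond order is meant the Wiberg bond order in the IAO basis. The drawing alone leaves open where the transition state lies, how high it stands and how much of the change in bond order has taken place there. The two bonds to watch along the path are Si7-C1 and Si7-C2, which share the silicon atom Si7. In the calculation, at 24% of the stretch of the path in which the bonds change, the electronic energy at B3LYP-D3(BJ)/def2-SVP in the gas phase is 31.9 kcal/mol above the minimum at the reactant end of the path, with Si7-C1 at 2.52 Å (bond order 0.12), Si7-C2 at 1.94 Å (0.65).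

Where does the transition state lie as Si7 passes from C2 to C1? The transition state is reached at 51% of the stretch of the path in which the bonds change. How high is the barrier at that point? The calculation gives a 41.6 kcal/mol barrier above the minimum at the reactant end of the path, in electronic energy at B3LYP-D3(BJ)/def2-SVP in the gas phase. Beside it stands a 42.2 kcal/mol barrier above the minimum at the reactant end of the path, in electronic energy at ωB97M-V/def2-TZVP//B3LYP-D3(BJ)/def2-SVP in the gas phase. How much of the change in bond order has taken place there? At the transition state the two forming and breaking bonds stand, on average, at 49% of their change in bond order; under 40% counts as early and over 60% as late, so it is central; the per cent of the stretch measures something else, the place on the way.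

The same two bonds, Si7-C1 and Si7-C2, are the ones to read at the next point on the path. Here, at 75% of the stretch of the path in which the bonds change, the electronic energy at B3LYP-D3(BJ)/def2-SVP in the gas phase is 33.9 kcal/mol above the minimum at the reactant end of the path, with Si7-C1 at 1.97 Å (bond order 0.59), Si7-C2 at 2.47 Å (0.15). The path goes on beyond the point at 75% of that stretch: the energy there is still 30.2 kcal/mol above the minimum at the product end of the path. The step carries a 3.7 kcal/mol reaction energy between the minima at the two ends of the path, in electronic energy at B3LYP-D3(BJ)/def2-SVP in the gas phase.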